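Student: How do I get from the two drawn structures of this methyl shift to its barrier and its reaction energy?

Here is the problem as it is set. Consider the rearrangement `N[C:2](N)=[CH:4][C:5](=O)[CH3:9]>>N[C:2](N)([CH:4]=[C:5]=O)[CH3:9]`, in which one molecule gives one molecule. What are the barrier and the reaction energy? On the convention: unless something else is named, an energy here is an electronic energy at B3LYP-D3/TZVP in the gas phase, and a barrier is counted from the reactant as the data set optimised it on its own. The energies are the RGD1 data set's own, at B3LYP-D3/TZVP; the set assigned the saddle point to this reaction with a trained classifier and reports no path followed from it at a DFT level; bond orders and charges are ours, at B3LYP-D3(BJ)/def2-SVP on the data set's geometries.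

Let us begin with the drawings. In the reactant `[CH3:9][C:5](=O)[CH:4]=[C:2](N)N` the methyl carbon C9 is bonded to C5, which also bears the oxygen. C5 is bonded to C4, and C4 is double-bonded to C2, which carries the two amino groups. In the product `[CH3:9][C:2](N)(N)[CH:4]=[C:5]=O` the methyl group sits on C2, which now has four single bonds, and C4, C5 and the oxygen make a cumulated unit. Setting the two drawings side by side gives the list of changes. C9-C2 forms. C9-C5 breaks. C5-C4 rises to a double bond. C2-C4 drops to a single bond. The four reacting atoms C9, C2, C4 and C5 make a ring of four atoms at the saddle point.

Now, what would one say before seeing any number? The forecaster reasoned that a saturated alkyl group shifting over three atoms has no favourable orbital overlap. It reasoned that C2 and C5 lie close enough for the methyl carbon to bridge them, so both partial bonds should be stretched yet still present. The forecaster expected C9-C2 to be the longer of the two. For the energy, the forecaster thought that giving up the conjugation of the reactant and building a cumulated unit should make the product costly, and that this cost should push the barrier up further. It expected the push of the amino groups toward the carbonyl end to help only slightly.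

The geometry comes next. For the saddle point the calculation gives C9-C2 at 2.23 Å and C9-C5 at 2.15 Å at the transition state. On the new bond, the forecast of 2.18 Å for C9-C2 came out 0.05 Å too short, which counts as a hit. On the old bond, the forecast of 2.08 Å for C9-C5 came out 0.07 Å too short, which counts as a hit.

How much bonding does the methyl carbon keep to each side? A word on terms: by bond order is meant the Wiberg bond order in the IAO basis, by charge the IAO charge, at B3LYP-D3(BJ)/def2-SVP on the data set's geometries. The calculation finds a bond order of 0.35 for C9-C2 at the transition state and a bond order of 0.35 for C9-C5. In the carbon chain it finds a bond order of 1.57 for C5-C4 and a bond order of 1.02 for C2-C4. As for where the saddle point stands between the two sides, this is a central transition state.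

Where does the charge sit on the three carbons of the shift? The calculation puts -0.61 e on C9 at the transition state, with 0.39 e on C5 and 0.35 e on C2.

Now the energies that the question asks for. For the climb the calculation gives a barrier of 75.9 kcal/mol in electronic energy at B3LYP-D3/TZVP in the gas phase (above the reactant as the data set optimised it on its own). On that height, the blind forecast of 66.0 kcal/mol for the barrier in electronic energy at B3LYP-D3/TZVP in the gas phase (above the reactant as the data set optimised it on its own) came out 9.9 kcal/mol too low. For the balance of the two sides the calculation gives a reaction energy of 28.9 kcal/mol in electronic energy at B3LYP-D3/TZVP in the gas phase (between the molecules of the two sides, each as the data set optimised it on its own). For the way back it gives a 47.0 kcal/mol reverse barrier in electronic energy at B3LYP-D3/TZVP in the gas phase (above the product as the data set optimised it on its own).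

Answer: a barrier of 75.9 kcal/mol in electronic energy at B3LYP-D3/TZVP in the gas phase (above the reactant as the data set optimised it on its own); a reaction energy of 28.9 kcal/mol in electronic energy at B3LYP-D3/TZVP in the gas phase (between the molecules of the two sides, each as the data set optimised it on its own).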